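Which bonds have to be made, and which broken, between the labelled atoms of `Br[C:1]#[N+:8][O-:5].O=C1CCC[CH:9]=[C:3]1Cl>>O=C1CCC[C@H:9]2[C:1](Br)=[N:8][O:5][C@@:3]12Cl`? As drawn, from left to right, this step is a 1,3-dipolar cycloaddition of a nitrile oxide to an alkene. Two bonds form, C1-C9 and O5-C3, while C1-N8 drops to a double bond and C9-C3 drops to a single bond. The nitrile oxide carries bromine on C1, which is triply bonded to N8; N8 bears the formal positive charge, and O5, bonded to it, the formal negative charge. The alkene is a cyclic ketone: a six-membered ring made up of a carbonyl carbon, three methylene groups, C9 and C3. C3 carries chlorine and is bonded to the carbonyl carbon, whereas C9 carries one hydrogen and is bonded to a methylene group. The product is a neutral bicycle with no formal charges, in which a new five-membered ring of C1, N8, O5, C3 and C9 is fused to the six-membered ketone ring at C9-C3. In it, C3 bears chlorine, O5, C9 and the carbonyl carbon, and C9 bears hydrogen, C1, C3 and the methylene group; both are drawn as stereocentres. All energies are electronic energies in the gas phase; a reaction energy is the difference between the separate, relaxed molecules of the two sides; the geometries come from B3LYP-D3(BJ)/def2-SVP and stay the same at both levels. From B3LYP/def2-SVP to B3LYP-D3(BJ)/def2-SVP this step's reaction energy goes from -36.7 kcal/mol to -45.4 kcal/mol, a shift of -8.7 kcal/mol. Over 1,539 counted steps of this class, the same change of level shifts the reaction energy by -7.3 kcal/mol in the median, by -8.8 kcal/mol to -5.9 kcal/mol in eight of ten; this step, one of those counted, lies inside that span. With a further step of this class in hand, the estimate of the reaction energy at B3LYP-D3(BJ)/def2-SVP is the value at B3LYP/def2-SVP less 7.3 kcal/mol, allowing 1.5 kcal/mol, as far as that span reaches from the median; the margin is on the shift between the two levels alone, not on how accurate either level is. This step by the rule: -36.7 kcal/mol less 7.3 kcal/mol comes to -44.0 kcal/mol, against -45.4 kcal/mol at B3LYP-D3(BJ)/def2-SVP; the difference, 1.4 kcal/mol, is inside the margin. On the same geometries the more reliable ωB97M-V/def2-TZVP gives this step a reaction energy of -53.8 kcal/mol.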